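Here is the problem we put on the board: `[H]/N=[CH:1]/[N:5]=[C:4](C)C>>C[CH:4](C)[N:5]=[C:1]=N`. How high is the barrier above the reactant, and is the transition state early or late? The answer is wanted in the following convention. The energies are electronic energies at B3LYP-D3/TZVP in the gas phase, each side as the set optimised it: the energies and the saddle point come from the RGD1 data set, which assigned the saddle point to this reaction with a trained classifier and reports no path followed from it at a DFT level. Ours are the bond orders (Wiberg, IAO basis) and the IAO charges, at B3LYP-D3(BJ)/def2-SVP on the set's geometries.

We begin by reading the two drawings. In the reactant, C1 carries H1, is double-bonded to the outer imine nitrogen and single-bonded to N5, and N5 is double-bonded to C4, the carbon with the two methyl groups. In the product, the former H1 sits on C4, and C1 is double-bonded to both of its nitrogens. So C1-H1 breaks and C4-H1 forms. Between the same two drawings, C1-N5 rises to a double bond and C4-N5 drops to a single bond.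

What kind of transition state does that demand? The hydrogen changes carbons with N5 between them, so the reacting atoms C1, N5, C4 and H1 form a ring of four atoms at the saddle point.

Where does H1 stand in that ring? The optimised saddle point shows C4-H1 at 1.60 Å and C1-H1 at 1.31 Å at the transition state. How much of the change in bonding is in place there? On each of the two bonds to hydrogen: C4-H1 has made 30% of its change in bond order, and C1-H1 has made 42% of its change in bond order. For the pair, the two forming and breaking bonds have made 36% of their change in bond order on average. On the position, then: the transition state is early.

And the two bonds at N5? We find a C1-N5 bond order of 1.47 at the transition state and a C4-N5 bond order of 1.14.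

Now, how high is the climb? The calculation gives a barrier above the reactant that comes to 71.8 kcal/mol. How do the two sides compare in energy? The computed balance is a reaction energy of -3.9 kcal/mol. For the way back, that leaves a 75.7 kcal/mol reverse barrier above the product.

Answer: a barrier of 71.8 kcal/mol above the reactant at B3LYP-D3/TZVP; an early transition state.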